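`C[C:4](=[O:1])[C@H:9](c1ccncc1)[SiH3:7]>>C/[C:4]([O:1][SiH3:7])=[CH:9]/c1ccncc1`

`COC(OC)[C@@H:9]([SiH3:7])[C:4](C)=[O:1]>>COC(OC)/[CH:9]=[C:4](/C)[O:1][SiH3:7]`

As drawn, from left to right, either reaction is a 1,3-shift of a silyl group from carbon to oxygen.

A single change separates the two structures: the group on C9. In the 4-pyridyl member that group is a pyridine ring, attached through the ring carbon opposite the nitrogen. This ring has six atoms, one of them nitrogen. In the dimethoxymethyl member the group is a carbon bearing one hydrogen and two methoxy groups. Everything else in the two reactants is shared. Each is a methyl ketone: the carbonyl carbon C4 carries a methyl group, is double-bonded to O1 and is joined to C9. C9 carries one hydrogen, the silyl group through its silicon Si7, and the varied group, and it is a stereocentre as drawn. In both reactions Si7-O1 forms and Si7-C9 breaks. In the same step C4-O1 drops to a single bond and C9-C4 rises to a double bond. The varied group therefore sits directly on a reacting atom, and its own bond to C9 stays intact. The products are silyl enol ethers: C4 bears the methyl group and O1, O1 bears the silyl group, and C9 bears its hydrogen and the varied group.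

Gaps of 1.0 kcal/mol or less are left uncalled; each structure is optimised at B3LYP-D3(BJ)/def2-SVP, and the harmonic frequencies are computed on it at the same level; both members' barriers are counted from the reactant at its lowest located minimum; all barriers here come from one level, B3LYP-D3(BJ)/def2-SVP, in the gas phase; for the free energies every molecule counts as an ideal gas at 1 atm and 298.15 K.

For the 4-pyridyl member the barrier in electronic energy is 30.6 kcal/mol, for the dimethoxymethyl member it is 34.0 kcal/mol, a gap of 3.4 kcal/mol with the 4-pyridyl member as the lower.

The 4-pyridyl member's barrier stands at 31.1 kcal/mol and the dimethoxymethyl member's at 34.9 kcal/mol in free energy, a gap of 3.8 kcal/mol with the 4-pyridyl member as the lower.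

From electronic energy to free energy the 4-pyridyl member's barrier moves by +0.5 kcal/mol and the dimethoxymethyl member's by +0.9 kcal/mol; the dimethoxymethyl member's barrier less the 4-pyridyl member's makes a gap of +3.4 kcal/mol before the change and of +3.8 kcal/mol after, a move of 0.4 kcal/mol.

With 196 pairs of 185 reactions of this class counted, a barrier's move has a median size of 0.4 kcal/mol, a gap's move one of 0.5 kcal/mol, and eight of ten gaps move by no more than 0.9 kcal/mol; counted over the 127 pairs whose gap is called in electronic energy: the same order in free energy in 105, the other order in none, too close to call in 22; this pair is one of those counted.

As for a further pair of this class, take the gap in electronic energy as the estimate of the gap in free energy, usually to within 0.9 kcal/mol; a single barrier moves no further here than a gap: 0.4 kcal/mol in the median against 0.5 kcal/mol; none of these numbers says how accurate the harmonic treatment is.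

For this pair the gap's move is 0.4 kcal/mol: within the 0.9 kcal/mol of eight in ten; and the order stands: the lower barrier is the 4-pyridyl member's in electronic energy and in free energy.

How often such an estimate holds was counted on some computed cases of the class; for further cases it may hold less often.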